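`[CH2:3]=[CH2:4].C1CCC([C:9](=[O:1])[O:10][OH:7])C1`

Every member of this series pairs an alkene with one and the same peroxy acid, `[O:1]=[C:9]([O:10][OH:7])C1CCCC1`, in which C9 carries a cyclopentane ring, the carbonyl oxygen O1 and O10. O10 is bonded to the terminal oxygen O7, and O7 bears H7. On the alkene side, C3 is a methylene end in all four members, and the one position that varies is the group on C4. The hydrogen member is `[CH2:3]=[CH2:4]`, with nothing but hydrogen on C4. The other three alkenes, `[CH2:3]=[CH:4]C(F)(F)F`, `[CH2:3]=[CH:4]CC#N` and `[CH2:3]=[CH:4]C`, attach a saturated carbon to C4. That carbon bears three fluorines in the trifluoromethyl group, a cyano group and two hydrogens in the cyanomethyl group, and three hydrogens in the methyl group. As drawn for the hydrogen member, the step is `[CH2:3]=[CH2:4].C1CCC([C:9](=[O:1])[O:10][OH:7])C1>>[CH2:3]1[CH2:4][O:7]1.C1CCC([C:9]([OH:1])=[O:10])C1`. O7 passes from the acid to the two alkene carbons: C3-O7 forms, C4-O7 forms, H7-O1 forms, O7-H7 breaks and O7-O10 breaks. C3-C4 drops to a single bond, C9-O1 drops to a single bond, and O10-C9 gains double-bond character. The products of the hydrogen member are `C1CO1`, which holds a three-membered ring, and the carboxylic acid `O=C(O)C1CCCC1`.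

The forecaster reasoned that electron density would flow from the alkene pi bond into the peracid. The group on C4 should then decide the barrier through its effect on the electron richness of the alkene. The forecaster expected the methyl group to donate electron density and to raise the energy of the pi orbital, which should make the methyl member react most easily. Hydrogen was thought to serve as the neutral reference. The forecaster reasoned that the cyano group would pull density from the double bond through the methylene, and that this member would lie above the hydrogen member. The trifluoromethyl group should draw density out of the pi bond with no spacer and should give the hardest case. The forecaster expected that the barriers would rise from methyl through hydrogen and cyanomethyl to trifluoromethyl.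

All computed energies share one convention: unless the sentence names something else, read every energy as electronic energy at ωB97M-V/def2-TZVP on geometries from B3LYP-D3(BJ)/def2-SVP in the gas phase and every barrier as measured from the separated molecules. The sequence of barriers can now be set down. The blind forecast that the barriers would rise in the order the methyl member, the hydrogen member, the cyanomethyl member and the trifluoromethyl member holds: in rising order of the barrier in electronic energy above the separated molecules at ωB97M-V/def2-TZVP//B3LYP-D3(BJ)/def2-SVP in the gas phase: the methyl member, 24.4 kcal/mol; the hydrogen member, 26.8 kcal/mol; the cyanomethyl member, 28.0 kcal/mol; the trifluoromethyl member, 31.2 kcal/mol. Across the four alkenes the calculation gives a range of 6.8 kcal/mol between the lowest and the highest value of the barrier in electronic energy above the separated molecules at ωB97M-V/def2-TZVP//B3LYP-D3(BJ)/def2-SVP in the gas phase in the series.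

Next come the reaction energies. The calculation arrives at a reaction energy for the hydrogen member of -47.4 kcal/mol in electronic energy between the separate, relaxed molecules of the two sides at ωB97M-V/def2-TZVP//B3LYP-D3(BJ)/def2-SVP in the gas phase. The same step with the trifluoromethyl alkene has a reaction energy for the trifluoromethyl member of -47.5 kcal/mol in electronic energy between the separate, relaxed molecules of the two sides at ωB97M-V/def2-TZVP//B3LYP-D3(BJ)/def2-SVP in the gas phase. With the cyanomethyl alkene there is a reaction energy for the cyanomethyl member of -48.5 kcal/mol in electronic energy between the separate, relaxed molecules of the two sides at ωB97M-V/def2-TZVP//B3LYP-D3(BJ)/def2-SVP in the gas phase. With the methyl alkene there is a reaction energy for the methyl member of -49.3 kcal/mol in electronic energy between the separate, relaxed molecules of the two sides at ωB97M-V/def2-TZVP//B3LYP-D3(BJ)/def2-SVP in the gas phase. Does the reaction energy go along with the barrier here? Among the four members, in two of the three pairs that differ in both, the lower barrier in electronic energy above the separated molecules at ωB97M-V/def2-TZVP//B3LYP-D3(BJ)/def2-SVP in the gas phase goes with the lower reaction energy between the separate, relaxed molecules of the two sides, in the other one with the higher: the two do not go one way together; in three further pairs the barrier differs though the reaction energy does not. The geometry of the transition state is the next thing to ask about. In rising order of the length of C3-O7 at the transition state: the trifluoromethyl member, 1.88 Å; the hydrogen member, 2.02 Å; the methyl member, 2.06 Å; the cyanomethyl member, 2.13 Å. Does the C3-O7 distance go along with the barrier? Among the four members, in four of the six pairs that differ in both, the lower barrier in electronic energy above the separated molecules at ωB97M-V/def2-TZVP//B3LYP-D3(BJ)/def2-SVP in the gas phase goes with the longer C3-O7 distance at the transition state, in the other two with the shorter: the two do not go one way together. The other new bond to the alkene is C4-O7. In rising order of the length of C4-O7 at the transition state: the cyanomethyl member, 1.94 Å; the hydrogen member, 2.04 Å, and the methyl member, 2.06 Å, about the same; the trifluoromethyl member, 2.12 Å. And the C4-O7 distance? Among the four members, in three of the five pairs that differ in both, the lower barrier in electronic energy above the separated molecules at ωB97M-V/def2-TZVP//B3LYP-D3(BJ)/def2-SVP in the gas phase goes with the shorter C4-O7 distance at the transition state, in the other two with the longer: the two do not go one way together; in one further pair the barrier differs though that distance does not.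

The bonds at O7 can now be read member by member. Bond orders are Wiberg bond orders in the IAO basis, at B3LYP-D3(BJ)/def2-SVP. On that measure, the transition state is early in all four members. On average the several forming and breaking bonds stand at 29% of their change in bond order at the transition state of the methyl member, and on average the several forming and breaking bonds stand at 31% of their change in bond order at the transition state of the hydrogen member. On average the several forming and breaking bonds stand at 31% of their change in bond order at the transition state of the cyanomethyl member, and on average the several forming and breaking bonds stand at 33% of their change in bond order at the transition state of the trifluoromethyl member. How evenly do the bonds change? The calculation has a synchronicity of 0.75 at the transition state of the methyl member, a synchronicity of 0.77 at the transition state of the hydrogen member and a synchronicity of 0.77 at the transition state of the cyanomethyl member. The trifluoromethyl alkene has a synchronicity of 0.78 at the transition state of the trifluoromethyl member. O7-O10 and C3-O7 are about equally far along at the transition state of the trifluoromethyl member, and H7-O1 and O7-H7 are about equally far along at the transition state of the trifluoromethyl member. Among the two alkenes with even carbon-oxygen distances, C3-O7 and C4-O7 are about equally far along at the transition state of the hydrogen member, and C3-O7 and C4-O7 are about equally far along at the transition state of the methyl member. The cyanomethyl alkene adds one fact of its own: at the transition state of the cyanomethyl member, H7-O1 is less advanced than O7-O10.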